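Before any number, a sceptic wants to know what is actually being compared. Two paths start from one ring, and the Z-alkene path is written from `C[C@H]1C=C(Cl)CC(=O)O1`. The E-alkene path is written from `C[C@@H]1C=C(Cl)CC(=O)O1`, with the same connectivity and the mirror-image drawing of the single stereocentre. The hand drawn is arbitrary, as either enantiomer can take either path. The ring is six-membered. With labels it reads `C[C@H:5]1[CH:2]=[C:3](Cl)[CH2:4][C:1](=O)[O:8]1`: C5 carries the methyl group and is joined to O8, C1 carries the carbonyl oxygen, C4 is a methylene, and C3 carries the chlorine.

Which bonds have to change? The two paths are `C[C@H:5]1[CH:2]=[C:3](Cl)[CH2:4][C:1](=O)[O:8]1>>C/[CH:5]=[CH:2]\[C:3](Cl)=[CH2:4].O=[C:1]=[O:8]` and `C[C@@H:5]1[CH:2]=[C:3](Cl)[CH2:4][C:1](=O)[O:8]1>>C/[CH:5]=[CH:2]/[C:3](Cl)=[CH2:4].O=[C:1]=[O:8]`. Two bonds break, C4-C1 and C5-O8. C1, O8 and the carbonyl oxygen leave as carbon dioxide, and O8-C1 gains double-bond character. In the chain left behind, C4-C3 rises to a double bond, C2-C5 rises to a double bond, and C3-C2 drops to a single bond. This list is identical on the two paths. The difference lies in the product: the Z-alkene path ends in `[CH2:4]=[C:3](Cl)/[CH:2]=[CH:5]\C`, the E-alkene path in `[CH2:4]=[C:3](Cl)/[CH:2]=[CH:5]/C`, and the two differ in the geometry at C2-C5.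

That leaves several things open. At each transition state, has one breaking bond gone further than the other? Is it the same bond on both paths? Where on the way does each transition state stand? How high is each barrier, and what is the reaction energy of each path?

Talk of progress along a bond needs a measure, and here by bond order is meant the Wiberg bond order in the IAO basis, at B3LYP-D3(BJ)/def2-SVP.

Take the Z-alkene path. Of its two breaking bonds, which has travelled further? At the Z-alkene transition state, C4-C1 is less advanced than C5-O8.

The same question now goes to the E-alkene path. At the E-alkene transition state, C5-O8 is further along than C4-C1.

And the place of each saddle point between the reactant and the products? The transition state is central in both paths.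

Position on the path leaves the heights open, and heights need a stated convention. Energies are given in electronic energy at ωB97M-V/def2-TZVP//B3LYP-D3(BJ)/def2-SVP in the gas phase, unless something else is named, and a barrier is counted from the reactant at its lowest located minimum.

With that convention in place, the two barriers can stand side by side: from the E-alkene path to the Z-alkene path the barrier in electronic energy above the reactant at its lowest located minimum at ωB97M-V/def2-TZVP//B3LYP-D3(BJ)/def2-SVP in the gas phase goes up by 8.1 kcal/mol, from 40.4 kcal/mol to 48.5 kcal/mol.

On that gap, the E-alkene path is favoured over the Z-alkene path, of the paths computed.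

A sceptic now asks what separates the two transition states. The progress of the breaking bonds is the place to start, path against path. The two paths are about the same in the mean share of their change in bond order that the two breaking bonds have made, the share of its change in bond order that C4-C1 has made, the share of its change in bond order that C5-O8 has made and the synchronicity, all at the transition state.

The product side comes next. The two chains are isomers, and carbon dioxide appears on both sides of the comparison. How do the two reaction energies stand? The calculation comes to a reaction energy on the Z-alkene path of 6.8 kcal/mol in electronic energy between the separate, relaxed molecules of the two sides at ωB97M-V/def2-TZVP//B3LYP-D3(BJ)/def2-SVP in the gas phase. Beside it stands a reaction energy on the E-alkene path of 2.0 kcal/mol in electronic energy between the separate, relaxed molecules of the two sides at ωB97M-V/def2-TZVP//B3LYP-D3(BJ)/def2-SVP in the gas phase. Set side by side, the reaction energy in electronic energy between the separate, relaxed molecules of the two sides at ωB97M-V/def2-TZVP//B3LYP-D3(BJ)/def2-SVP in the gas phase on the E-alkene path, 2.0 kcal/mol, is lower than that on the Z-alkene path, 6.8 kcal/mol.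

One check remains, on the level used for the geometries, which gives barriers of its own. Here the calculation has a barrier on the Z-alkene path of 41.9 kcal/mol in electronic energy above the reactant at its lowest located minimum at B3LYP-D3(BJ)/def2-SVP in the gas phase. Next comes a barrier on the E-alkene path of 34.6 kcal/mol in electronic energy above the reactant at its lowest located minimum at B3LYP-D3(BJ)/def2-SVP in the gas phase. The barrier in electronic energy above the reactant at its lowest located minimum at B3LYP-D3(BJ)/def2-SVP in the gas phase on the Z-alkene path, 41.9 kcal/mol, is higher than that on the E-alkene path, 34.6 kcal/mol.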